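At the reactant end of the path stands `C[C:3](=O)[CH2:6]C[C:1]#[N:7]`, an open chain. A methyl group and an oxygen sit on the carbonyl carbon C3, which is also bonded to the methylene carbon C6. One further methylene group links C6 to C1, the carbon of the cyano group, and C1 carries the nitrogen N7 by a triple bond.

The product is `C[C:3](=O)[N:7]=[C:1]1C[CH2:6]1`. Here C3 is bonded to N7, and C1 belongs to a ring of three carbons made up of C1, C6 and the methylene group between them. Reading one drawing against the other gives the list of changes. C6-C1 forms, and this closes the small ring. C3-N7 forms, and this hands the acetyl group to the nitrogen. C6-C3 breaks. C1-N7 drops to a double bond.

The four atoms C1, N7, C3 and C6 carry all of these changes, and at the transition state the reacting atoms form a ring of four atoms. Three questions are open. Does the acetyl group travel in a single sweep, or does the path pause on the way? Where on the path does the top lie? How high is it?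

Two conventions come before any number. For the bonds, charges are IAO charges and bond orders are Wiberg bond orders in the IAO basis. For the energies, what follows is electronic energy at B3LYP-D3(BJ)/def2-SVP in the gas phase wherever nothing else is named, with each barrier counted from the minimum at the reactant end of the path.

On the matter of a pause, the path runs in one stage.

The place to look next is the middle of the stretch, where C3 sits between the carbon it is leaving and the nitrogen it is going to. In the calculation, at 50% of the stretch of the path in which the bonds change the electronic energy at B3LYP-D3(BJ)/def2-SVP in the gas phase is 87.9 kcal/mol above the minimum at the reactant end of the path, with C6-C1 at 1.95 Å (bond order 0.28), C3-N7 at 1.80 Å (0.44), C6-C3 at 2.20 Å (0.40).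

Where is the top from there? The computed path shows that the transition state comes at 53% of the stretch of the path in which the bonds change. As a verdict on its position, judged by how far the bond changes have come, the transition state is central.

Which of the two bonds at C6 has moved on further at that point, the old one to C3 or the new one to C1? According to the bond orders, C6-C3 is further along than C6-C1 at the transition state.

How high is the top? The path itself has a barrier of 88.5 kcal/mol in electronic energy above the minimum at the reactant end of the path at B3LYP-D3(BJ)/def2-SVP in the gas phase. A single-point energy on the same geometries yields a barrier of 90.2 kcal/mol in electronic energy above the minimum at the reactant end of the path at ωB97M-V/def2-TZVP//B3LYP-D3(BJ)/def2-SVP in the gas phase.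

What remains is the product end of the stretch, where the three-membered ring and the link from the acetyl carbon to nitrogen are to be inspected, along with the distance between C6 and C3. There, at 98% of the stretch of the path in which the bonds change the electronic energy at B3LYP-D3(BJ)/def2-SVP in the gas phase is 49.5 kcal/mol above the minimum at the reactant end of the path, with C6-C1 at 1.48 Å (bond order 0.95), C3-N7 at 1.47 Å (0.94), C6-C3 at 2.55 Å (0.01).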